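`c1ccc([N+:6](=[CH2:1])[O-:2])cc1.C[C:4](C)=[CH2:9]`

Five atoms, C1, N6, O2, C9 and C4, make up the ring in which the bonds change at the saddle point of `c1ccc([N+:6](=[CH2:1])[O-:2])cc1.C[C:4](C)=[CH2:9]>>C[C:4]1(C)[CH2:1][N:6](c2ccccc2)[O:2][CH2:9]1`. The step drawn here, read from left to right, is a 1,3-dipolar cycloaddition of a nitrone to an alkene. On the left, N6 carries the phenyl group, a double bond to the methylene carbon C1 and a single bond to O2; the drawing puts a positive charge on N6 and a negative charge on O2. In the partner, C4 bears two methyl groups and is double-bonded to the methylene end C9. Two bonds form, C1-C4 and O2-C9. C1-N6 drops to a single bond, and C4-C9 drops to a single bond. The drawn product is a ring of five atoms, with both methyl groups on C4 and the phenyl group on N6.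

The saddle point and the minima on both sides were optimised at B3LYP-D3(BJ)/def2-SVP in the gas phase, and every other level in this discussion is a single point on those geometries. Two questions are open. How high is the barrier at each level, and how far does its value differ from one level to another? And what does each level give for the energy of the step as a whole? Energies are given in electronic energy at B3LYP-D3(BJ)/def2-SVP in the gas phase and a barrier is counted from the separated molecules, unless something else is named.

Three other levels stand beside the geometry's own, and the shifts come ahead of the barriers. Beginning with the level that shares its basis set with the geometry's own, in electronic energy in the gas phase, the change from B3LYP-D3(BJ)/def2-SVP to B3LYP/def2-SVP//B3LYP-D3(BJ)/def2-SVP raises the barrier, counted from the separated molecules, by 8.8 kcal/mol. The level named next carries another functional and another basis set, and there in electronic energy in the gas phase, the change from B3LYP-D3(BJ)/def2-SVP to M06-2X/6-31G(d)//B3LYP-D3(BJ)/def2-SVP raises the barrier, counted from the separated molecules, by 2.3 kcal/mol. The third level also carries a functional and a basis set of its own, and here in electronic energy in the gas phase, the change from B3LYP-D3(BJ)/def2-SVP to ωB97X-D/def2-TZVP//B3LYP-D3(BJ)/def2-SVP raises the barrier, counted from the separated molecules, by 7.4 kcal/mol. As for the barriers themselves, keeping the structures of the saddle point and of the minima on both sides as B3LYP-D3(BJ)/def2-SVP gave them, the barrier in electronic energy above the separated molecules in the gas phase is 7.3 kcal/mol at B3LYP-D3(BJ)/def2-SVP, 16.1 kcal/mol at B3LYP/def2-SVP, 9.6 kcal/mol at M06-2X/6-31G(d) and 14.7 kcal/mol at ωB97X-D/def2-TZVP.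

Now the two ends of the step, the drawn product set against its two starting molecules. The geometry's own level yields a reaction energy of -34.0 kcal/mol between the separate, relaxed molecules of the two sides, in electronic energy at B3LYP-D3(BJ)/def2-SVP in the gas phase. In the same order of levels, the calculation next arrives at a reaction energy of -27.1 kcal/mol between the separate, relaxed molecules of the two sides, in electronic energy at B3LYP/def2-SVP//B3LYP-D3(BJ)/def2-SVP in the gas phase. Beside it stands a reaction energy of -42.5 kcal/mol between the separate, relaxed molecules of the two sides, in electronic energy at M06-2X/6-31G(d)//B3LYP-D3(BJ)/def2-SVP in the gas phase. The remaining level yields a reaction energy of -33.6 kcal/mol between the separate, relaxed molecules of the two sides, in electronic energy at ωB97X-D/def2-TZVP//B3LYP-D3(BJ)/def2-SVP in the gas phase.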